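What is "the barrier" of this step, when one saddle point can be quoted as several numbers?

Start from the step as drawn: `c1ccc([CH:7]=[N+:4]=[N-:1])cc1.CCOC[C:8]#[CH:3]>>CCOC[C:8]1=[CH:3][C@H:7](c2ccccc2)[N:4]=[N:1]1`. C7 carries a phenyl ring and one hydrogen and is bonded to N4, which is bonded in turn to the terminal N1. C3 is the alkyne end with its hydrogen, and C8 carries a methylene group bearing an ethoxy group. Two bonds form, C7-C3 and N1-C8, and the drawn product holds a ring of five atoms. As drawn, from left to right, this step is a 1,3-dipolar cycloaddition of a diazo compound to an alkyne.

So what is open? How high does the saddle point stand above the two separated molecules? What happens to that figure when the kind of energy changes, and what does the standard state do to it? And where does the step lead?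

Unless something else is named, an energy here is an electronic energy at ωB97M-V/def2-TZVP on geometries from B3LYP-D3(BJ)/def2-SVP in the gas phase and a barrier is counted from the separated molecules. On that footing the calculation gives a 15.6 kcal/mol barrier in electronic energy above the separated molecules at ωB97M-V/def2-TZVP//B3LYP-D3(BJ)/def2-SVP in the gas phase.

Now take the kinds of energy one at a time. Zero-point energy comes first, and the step has a 16.6 kcal/mol barrier in electronic energy with zero-point energy above the separated molecules at ωB97M-V/def2-TZVP//B3LYP-D3(BJ)/def2-SVP in the gas phase. The barrier, counted from the separated molecules, moves by 1.0 kcal/mol when electronic energy with zero-point energy takes the place of electronic energy at B3LYP-D3(BJ)/def2-SVP in the gas phase: the two values count as about the same.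

Enthalpy is next, with a 16.2 kcal/mol barrier in enthalpy above the separated molecules at ωB97M-V/def2-TZVP//B3LYP-D3(BJ)/def2-SVP in the gas phase. The barrier, counted from the separated molecules, moves by 0.6 kcal/mol when enthalpy takes the place of electronic energy at B3LYP-D3(BJ)/def2-SVP in the gas phase: the two values count as about the same.

Then comes free energy, where the step has a 28.4 kcal/mol barrier in free energy (harmonic, 1 atm) above the separated molecules at ωB97M-V/def2-TZVP//B3LYP-D3(BJ)/def2-SVP in the gas phase. The barrier, counted from the separated molecules, rises by 12.8 kcal/mol when free energy (harmonic, 1 atm) takes the place of electronic energy at B3LYP-D3(BJ)/def2-SVP in the gas phase.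

The treatment of low modes after Grimme gives each vibration an entropy between that of a harmonic oscillator and that of a free rotor, closer to the rotor the softer the vibration, while zero-point energy and enthalpy stay harmonic. With that treatment the step has a 30.0 kcal/mol barrier in free energy (low modes after Grimme, 1 atm) above the separated molecules at ωB97M-V/def2-TZVP//B3LYP-D3(BJ)/def2-SVP in the gas phase.

The standard state is the last thing to change. That brings two values, a 26.5 kcal/mol barrier in free energy (harmonic, 1 M) above the separated molecules at ωB97M-V/def2-TZVP//B3LYP-D3(BJ)/def2-SVP in the gas phase and a 28.1 kcal/mol barrier in free energy (low modes after Grimme, 1 M) above the separated molecules at ωB97M-V/def2-TZVP//B3LYP-D3(BJ)/def2-SVP in the gas phase.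

Finally, the end of the path. The step delivers a reaction energy that comes to -49.4 kcal/mol in electronic energy between the minima at the two ends of the path at ωB97M-V/def2-TZVP//B3LYP-D3(BJ)/def2-SVP in the gas phase. The calculation also finds a reaction energy that comes to -44.2 kcal/mol in electronic energy between the minima at the two ends of the path at B3LYP-D3(BJ)/def2-SVP in the gas phase.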